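Start with what hangs on the reacting atoms. In `C[CH:1]=[C:9]=O` a methyl group sits on C1, and C1 is double-bonded to C9, the middle carbon of that ketene, which carries its own carbonyl oxygen. In `COC=[C:5]=[O:4]` a methoxy group sits on the carbon next to C5; C5 is the middle carbon of this second ketene, and O4 is its carbonyl oxygen. The methyl group stands directly on a reacting atom, whereas the methoxy group stands one carbon out from C5.

Drawn in full, the step is `C[CH:1]=[C:9]=O.COC=[C:5]=[O:4]>>CO/C=[C:5]1\[C@H:1](C)[C:9](=O)[O:4]1`. On the right, C1 is joined to C5 and O4 is joined to C9, so C1-C5 and C9-O4 are the two new bonds. C1-C9 drops to a single bond, and C5-O4 drops to a single bond. The product holds a four-membered lactone ring, and the carbon with the methoxy group stays outside that ring, double-bonded to it.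

The step drawn here, read from left to right, is a [2+2] cycloaddition of two ketenes to a 4-alkylidene beta-lactone (the diketene type).

What should such a pair do? The forecaster reasoned that the methyl-bearing ketene would act as the nucleophile through C1. It reasoned that C5 would be the electrophilic centre. The forecaster judged that C1-C5 would be the bond that commits the system. It pictured C9-O4 as a soft closure, with O4 already near C9. From the structures one would then expect C1-C5 to change before C9-O4. The forecaster concluded that the path would pass through one transition state but run in two stages: carbon-carbon bond formation, then ring closure at oxygen.

The methoxy group was thought to make C5 less electrophilic, which should raise the barrier somewhat. The methyl group should help slightly by raising the nucleophilicity of C1. The forecaster argued that this joining of two ketenes would be no easy concerted process. It expected the transition state to have the carbon-carbon bond partly made and the carbon-oxygen distance still long. That state should sit near the middle of the path.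

Now the path, from the reactant end onward. What follows is electronic energy at B3LYP-D3(BJ)/def2-SVP in the gas phase wherever nothing else is named, with each barrier counted from the complex of the two partners. The bond orders are of Wiberg's kind, in the IAO basis.

Where does the transition state lie? The transition state comes at 39% of the stretch of the path in which the bonds change. What do the two new bonds look like at that spot? 39% into the stretch of the path in which the bonds change, the electronic energy at B3LYP-D3(BJ)/def2-SVP in the gas phase stands at 16.3 kcal/mol above the complex of the two partners; C1-C5 is 1.71 Å long (bond order 0.64), C9-O4 is 2.49 Å long (0.12).

How high is this saddle? The calculation finds a barrier in electronic energy above the complex of the two partners at B3LYP-D3(BJ)/def2-SVP in the gas phase that comes to 16.3 kcal/mol. Beside that value stands a barrier in electronic energy above the complex of the two partners at ωB97M-V/def2-TZVP//B3LYP-D3(BJ)/def2-SVP in the gas phase that comes to 16.4 kcal/mol. The blind forecast of 25.0 kcal/mol for the barrier in electronic energy above the complex of the two partners at B3LYP-D3(BJ)/def2-SVP in the gas phase lies 8.7 kcal/mol over the calculated value. As for the position of the saddle on the path, the blind forecast that the transition state would be central does not hold: judged by how far the bond changes have come, the transition state is early.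

Of the two new bonds at the saddle, which has come further? At the transition state, C9-O4 is less advanced than C1-C5. Each bond can also be followed on its own: C1-C5 is half changed at 32% of the stretch of the path in which the bonds change, and C9-O4 is half changed at 69% of that stretch. Turning to the sequence of the two new bonds, the blind forecast that C1-C5 would change before C9-O4 along the path holds: along the path C9-O4 lags behind C1-C5.

And the shape of the path as a whole? The forecast that the path would run in two stages does not hold: the path has a single stage.

Past the saddle, the thing to look at is the oxygen end of the ring. The same two bonds are the ones to read. 75% into the stretch of the path in which the bonds change, the electronic energy at B3LYP-D3(BJ)/def2-SVP in the gas phase stands at 2.1 kcal/mol above the complex of the two partners; C1-C5 is 1.53 Å long (bond order 0.91), C9-O4 is 1.80 Å long (0.58).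

At 75% of that stretch the path is not yet at its end: the energy there lies 36.1 kcal/mol above the minimum at the product end of the path. Overall the calculation has a reaction energy in electronic energy between the minima at the two ends of the path at B3LYP-D3(BJ)/def2-SVP in the gas phase that comes to -34.0 kcal/mol.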